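In the drawn reaction `Fc1cc(F)cc([C:6]#[N+:4][S-:3])c1.FC(F)(F)[C:2]#[CH:7]>>Fc1cc(F)cc(-[c:6]2[n:4][s:3][c:2](C(F)(F)F)[cH:7]2)c1`, the groups at the reacting atoms can be read directly from the structures. C6 of `Fc1cc(F)cc([C:6]#[N+:4][S-:3])c1` carries a phenyl ring with two fluorine atoms, both meta to the ring carbon joined to C6, and the two ring positions flanking that carbon carry hydrogen. C6 is triple-bonded to N4, and N4 is bonded to S3, which carries no further group. N4 has a formal positive charge and S3 a formal negative charge. In `[CH:7]#[C:2]C(F)(F)F`, C2 and C7 are joined by a triple bond. C2 carries a trifluoromethyl group, with its three fluorine atoms, and C7 carries one hydrogen atom. The two ends of this alkyne therefore differ, as do the two ends of the chain C6, N4, S3.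

The step drawn here, read from left to right, is a 1,3-dipolar cycloaddition of a nitrile sulfide to an alkyne.

Two bonds form between the molecules: C6-C7 and S3-C2. Each joins one end of the three-atom chain to one alkyne carbon. The pairing is the one drawn: the carbon bearing the phenyl ring meets the carbon bearing hydrogen, and sulfur meets the carbon bearing the trifluoromethyl group. No bond of either molecule breaks. C6-N4 and C7-C2 are drawn as triple bonds on the left and as ring bonds on the right. The product `Fc1cc(F)cc(-[c:6]2[cH:7][c:2](C(F)(F)F)[s:3][n:4]2)c1` is an isothiazole, a five-membered ring of one sulfur, one nitrogen and three carbon atoms. Going round this ring, C6 is bonded to N4, N4 to S3, S3 to C2, C2 to C7, and C7 back to C6. The substituents stay on the atoms that carried them in the reactants: the trifluoromethyl group on C2, next to S3; the hydrogen on C7, between C2 and C6; and the fluorinated phenyl ring on C6, next to N4. The formal charges on N4 and S3 are absent from the drawn product. None of the bonds that change lies in the phenyl ring or in the trifluoromethyl group.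

At B3LYP-D3(BJ)/def2-SVP in the gas phase: electronic energies, counted from the complex of the two partners; a bond's progress is the share made of its change in Wiberg bond order between the path's two ends. The step has a barrier of 10.3 kcal/mol and a reaction energy of -79.9 kcal/mol. The saddle point has C6-C7 at 2.35 Å (bond order 0.21) and S3-C2 at 2.72 Å (bond order 0.20). 17%: so far, on the mean, the two forming bonds have come at the saddle point; over 205 steps of the class, computed alike, the median is 18%, and the middle eight tenths run from 16% to 20%: this step lies at the lower edge of that span, within a point of its end. These steps split at their median reaction energy, -75.4 kcal/mol: the more downhill half has its saddle points at a median of 17%, the other half at 19%: in this class the bonds have come less far at the saddle points of the more downhill steps; this step is of the more downhill half. Beside two other classes computed alike, from the most downhill on, each with its median reaction energy and the median of how far the bonds have come at its saddle points: this step's own class, 205 steps: -75.4 kcal/mol, 18%; 162 steps of the kind a [3,3]-sigmatropic rearrangement of an allylic cyanate or thiocyanate to an isocyanate or isothiocyanate: -29.8 kcal/mol, 38%; 210 steps of the kind an electrocyclic ring opening of a cyclobutene: -9.5 kcal/mol, 45%. A next step of this step's class has 2 points to allow for around the class's median: eight of ten or more of its steps keep within that; less far the more downhill that next step is. With the geometries unchanged, a better level, ωB97M-V/def2-TZVP, gives this step a reaction energy of -88.9 kcal/mol. At ωB97M-V/def2-TZVP the median reaction energy for this step's class would be about -83 kcal/mol in place of -75.4 kcal/mol.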